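Read as drawn, each molecule carries its groups directly on the atoms that have to react. In `Cl/[CH:6]=[CH:1]\[CH:2]=[CH2:9]` the chain runs C6, C1, C2, C9, with double bonds at C1-C6 and C9-C2. One terminus, C6, bears the chlorine atom and one hydrogen; the other, C9, is a plain methylene end. The two inner carbons, C1 and C2, carry one hydrogen each. In `C[C:4]#[C:7]C#N` the triple bond C4-C7 has a methyl group on C4 and a cyano group on C7. The two termini of the chain differ, and so do the two carbons of the triple bond. That leaves two ways of joining the molecules, and the two paths go by the names ortho and meta.

On the ortho path, `Cl/[CH:6]=[CH:1]\[CH:2]=[CH2:9].C[C:4]#[C:7]C#N>>C[C:4]1=[C:7](C#N)[C@H:6](Cl)[CH:1]=[CH:2][CH2:9]1`, C9-C4 and C6-C7 form: the chlorine-bearing carbon meets the cyano-bearing carbon, and the methylene end meets the methyl-bearing carbon. On the meta path, `Cl/[CH:6]=[CH:1]\[CH:2]=[CH2:9].C[C:4]#[C:7]C#N>>C[C:4]1=[C:7](C#N)[CH2:9][CH:2]=[CH:1][C@@H:6]1Cl`, C9-C7 and C6-C4 form, and the pairing is crossed: the chlorine-bearing carbon meets the methyl-bearing carbon. The products are `C[C:4]1=[C:7](C#N)[C@H:6](Cl)[CH:1]=[CH:2][CH2:9]1` and `C[C:4]1=[C:7](C#N)[CH2:9][CH:2]=[CH:1][C@@H:6]1Cl`. Each is a six-membered ring with two double bonds, and C6 is a ring carbon that keeps its chlorine. In the ortho ring C6 stands next to the cyano-bearing C7; in the meta ring it stands next to the methyl-bearing C4. On either path, as drawn, C1-C6 and C9-C2 drop to single bonds, C2-C1 rises to a double bond and C4-C7 drops to a double bond.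

The drawings leave several questions open. How far have the new bonds come when each path reaches its transition state? How high is each barrier? How does charge lie on the reacting atoms at each transition state?

Each path passes through a transition state in which the reacting atoms form a ring of six atoms. Throughout this discussion, bond orders are Wiberg bond orders in the IAO basis and charges are IAO charges, at B3LYP-D3(BJ)/def2-SVP. Along the ortho path, C9-C4 has covered 36% of the way to its product bond order at the ortho transition state, and C6-C7 has covered 23% of the way to its product bond order. Along the meta path, C9-C7 has covered 25% of the way to its product bond order at the meta transition state, and C6-C4 has covered 32% of the way to its product bond order. As for the position of these saddle points on their paths, the transition state is early in both paths.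

The next question concerns the energies, and one convention serves for all of them: here the level is ωB97M-V/def2-TZVP//B3LYP-D3(BJ)/def2-SVP in the gas phase, energies are told in electronic energy and a barrier is measured from the separated molecules, save where something else is named. For the two barriers, the calculation finds that the barrier in electronic energy above the separated molecules at ωB97M-V/def2-TZVP//B3LYP-D3(BJ)/def2-SVP in the gas phase on the ortho path, 29.2 kcal/mol, and that on the meta path, 28.9 kcal/mol, are about the same. Put as a gap, the barrier in electronic energy above the separated molecules at ωB97M-V/def2-TZVP//B3LYP-D3(BJ)/def2-SVP in the gas phase of the meta path and that of the ortho path lie 0.3 kcal/mol apart, which counts as about the same. On this comparison, the meta path and the ortho path lie too close to name a winner. The two ring products can be set side by side as well: the reaction energy in electronic energy between the separate, relaxed molecules of the two sides at ωB97M-V/def2-TZVP//B3LYP-D3(BJ)/def2-SVP in the gas phase on the ortho path, -63.0 kcal/mol, and that on the meta path, -63.3 kcal/mol, are about the same.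

What, then, of the charges on the four carbons that take part in the new bonds? Among the reacting atoms of the ortho path are C9 with a charge of -0.25 e at the ortho transition state, C4 with a charge of 0.03 e and C7 with a charge of -0.11 e. The meta path has, at the corresponding atoms, C9 with a charge of -0.23 e at the meta transition state, C4 with a charge of 0.03 e and C7 with a charge of -0.10 e. At the chlorine-bearing carbon, the charge on C6 at the ortho transition state, -0.12 e, and that at the meta transition state, -0.13 e, are about the same.

The method used for the geometries offers its own pair of barriers, and the reader can set it beside the pair given above: the barrier in electronic energy above the separated molecules at B3LYP-D3(BJ)/def2-SVP in the gas phase on the ortho path, 23.1 kcal/mol, and that on the meta path, 23.1 kcal/mol, are about the same.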